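`CC[C:2]([CH:9]=[CH2:8])=[CH2:5].c1cc(C[CH:7]=[O:6])co1`

We begin with the ring in which the bonds change: at the transition state six reacting atoms, C2, C9, C8, C7, O6 and C5, form a ring, and the step as drawn is `CC[C:2]([CH:9]=[CH2:8])=[CH2:5].c1cc(C[CH:7]=[O:6])co1>>CC[C:2]1=[CH:9][CH2:8][C@H:7](Cc2ccoc2)[O:6][CH2:5]1`. As drawn, from left to right, this step is a hetero-Diels-Alder reaction of a diene with a heterodienophile.

Let us read the partners off the board. In `[CH2:8]=[CH:9][C:2](=[CH2:5])CC` the ethyl group stands on C2, and C5 and C8 are the two methylene ends. In `[O:6]=[CH:7]Cc1ccoc1` the carbonyl carbon C7 carries O6. Two bonds form: C8-C7 and C5-O6. C2-C5 drops to a single bond, C8-C9 drops to a single bond, C7-O6 drops to a single bond, and C9-C2 rises to a double bond. The transition state is endo.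

The saddle point and the minima on both sides were optimised at B3LYP-D3(BJ)/def2-SVP, and each of the other levels is a single point on those structures. We have two questions on the board. How high is this saddle point? And how far does its number differ from level to level?

Let us fix our convention: the setting, unless another is named: electronic energy, B3LYP-D3(BJ)/def2-SVP, the gas phase, with a barrier measured from the separated molecules. Our starting number is a barrier that comes to 18.9 kcal/mol in electronic energy above the separated molecules at B3LYP-D3(BJ)/def2-SVP in the gas phase. The next single point carries a barrier that comes to 27.5 kcal/mol in electronic energy above the separated molecules at B3LYP/6-31G(d)//B3LYP-D3(BJ)/def2-SVP in the gas phase. Now we take one functional with two basis sets, and we write down a barrier that comes to 24.2 kcal/mol in electronic energy above the separated molecules at M06-2X/6-311+G(d,p)//B3LYP-D3(BJ)/def2-SVP in the gas phase. Its partner brings a barrier that comes to 25.7 kcal/mol in electronic energy above the separated molecules at M06-2X/def2-TZVP//B3LYP-D3(BJ)/def2-SVP in the gas phase. Another functional with two basis sets closes the round, and it opens with a barrier that comes to 22.2 kcal/mol in electronic energy above the separated molecules at ωB97X-D/def2-SVP//B3LYP-D3(BJ)/def2-SVP in the gas phase. Beside that we write a barrier that comes to 26.0 kcal/mol in electronic energy above the separated molecules at ωB97X-D/def2-TZVP//B3LYP-D3(BJ)/def2-SVP in the gas phase.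

What about the product side of the step? We start again from the geometry's own level, with a reaction energy that comes to -28.6 kcal/mol in electronic energy between the separate, relaxed molecules of the two sides at B3LYP-D3(BJ)/def2-SVP in the gas phase. The next entry on the board is a reaction energy that comes to -22.6 kcal/mol in electronic energy between the separate, relaxed molecules of the two sides at B3LYP/6-31G(d)//B3LYP-D3(BJ)/def2-SVP in the gas phase. The first pair of single points brings a reaction energy that comes to -29.7 kcal/mol in electronic energy between the separate, relaxed molecules of the two sides at M06-2X/6-311+G(d,p)//B3LYP-D3(BJ)/def2-SVP in the gas phase, and next to it a reaction energy that comes to -28.9 kcal/mol in electronic energy between the separate, relaxed molecules of the two sides at M06-2X/def2-TZVP//B3LYP-D3(BJ)/def2-SVP in the gas phase. The second pair brings a reaction energy that comes to -34.2 kcal/mol in electronic energy between the separate, relaxed molecules of the two sides at ωB97X-D/def2-SVP//B3LYP-D3(BJ)/def2-SVP in the gas phase, and next to it a reaction energy that comes to -27.8 kcal/mol in electronic energy between the separate, relaxed molecules of the two sides at ωB97X-D/def2-TZVP//B3LYP-D3(BJ)/def2-SVP in the gas phase.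

Now we return to the barrier and write each shift against the geometry's own level, walking the board in the order we used. We start with the lone single point: set against B3LYP-D3(BJ)/def2-SVP, B3LYP/6-31G(d)//B3LYP-D3(BJ)/def2-SVP raises the barrier, counted from the separated molecules, by 8.6 kcal/mol; both barriers are in electronic energy in the gas phase. On the first pair, set against B3LYP-D3(BJ)/def2-SVP, M06-2X/6-311+G(d,p)//B3LYP-D3(BJ)/def2-SVP raises the barrier, counted from the separated molecules, by 5.3 kcal/mol; both barriers are in electronic energy in the gas phase. Its partner comes next: set against B3LYP-D3(BJ)/def2-SVP, M06-2X/def2-TZVP//B3LYP-D3(BJ)/def2-SVP raises the barrier, counted from the separated molecules, by 6.8 kcal/mol; both barriers are in electronic energy in the gas phase. On the second pair, set against B3LYP-D3(BJ)/def2-SVP, ωB97X-D/def2-SVP//B3LYP-D3(BJ)/def2-SVP raises the barrier, counted from the separated molecules, by 3.3 kcal/mol; both barriers are in electronic energy in the gas phase. We close the board with its partner: set against B3LYP-D3(BJ)/def2-SVP, ωB97X-D/def2-TZVP//B3LYP-D3(BJ)/def2-SVP raises the barrier, counted from the separated molecules, by 7.1 kcal/mol; both barriers are in electronic energy in the gas phase.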